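At the reactant end of the path stands the acyl azomethine ylide `C=[N+](CC)[C-](C#N)C(=O)CC`. The step as drawn, with labels on the reacting atoms, is `CC[N+:2](=[CH2:5])[C-:4](C#N)[C:7](CC)=[O:6]>>CC[N:2]1[CH2:5][O:6][C:7](CC)=[C:4]1C#N`. As drawn, from left to right, this step is a ring closure of an acyl azomethine ylide to a 4-oxazoline.

Reading the left side atom by atom, N2 bears an ethyl group and the formal positive charge, and it is double-bonded to the methylene carbon C5. N2 is also bonded to C4, which bears the formal negative charge and the cyano group. C4 is joined to the carbonyl carbon C7, and C7 carries a second ethyl group and the double bond to O6. C5 and O6 are the two ends of the chain C5, N2, C4, C7, O6, and no bond joins them in the drawing.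

The drawn product `CC[C:7]1=[C:4](C#N)[N:2](CC)[CH2:5][O:6]1` has a five-membered ring and no formal charges. The ring holds one nitrogen and one oxygen. In the product, N2 is bonded to C5, C4 and its ethyl group, and O6 is bonded to C5 and C7. C5 is the ring methylene carbon, placed between N2 and O6, and the cyano group stays on C4. Comparing the two sides, C5-O6 forms. N2-C5 drops to a single bond. C7-O6 drops to a single bond. C4-C7 rises to a double bond.

The energies and bond orders along the path need their terms: here the level is B3LYP-D3(BJ)/def2-SVP in the gas phase, energies are told in electronic energy and a barrier is measured from the minimum at the reactant end of the path, save where something else is named, and the bond orders are of Wiberg's kind, in the IAO basis. The atoms to look at are C5 and O6, the two ends of the chain: the point at 3% of the stretch of the path in which the bonds change has an electronic energy at B3LYP-D3(BJ)/def2-SVP in the gas phase of 6.8 kcal/mol above the minimum at the reactant end of the path, with 2.43 Å for C5-O6 (bond order 0.14).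

Where does the transition state lie? At the transition state the forming bond stands at 36% of its change in bond order; under 40% counts as early and over 60% as late, so it is early; the per cent of the stretch measures something else, the place on the way. How high does the path climb to reach it? The calculation gives a barrier of 9.4 kcal/mol in electronic energy above the minimum at the reactant end of the path at B3LYP-D3(BJ)/def2-SVP in the gas phase, set beside a barrier of 7.5 kcal/mol in electronic energy above the minimum at the reactant end of the path at ωB97M-V/def2-TZVP//B3LYP-D3(BJ)/def2-SVP in the gas phase. The path has a single stage.

At which place in the stretch does C5-O6 pass the middle of its change? C5-O6 is half changed at 62% of the stretch of the path in which the bonds change. C5-O6 is again the bond to look at: the point at 73% of the stretch of the path in which the bonds change has an electronic energy at B3LYP-D3(BJ)/def2-SVP in the gas phase of 7.0 kcal/mol above the minimum at the reactant end of the path, with 1.78 Å for C5-O6 (bond order 0.61).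

At 73% of that stretch the path is not yet at its end: the energy there lies 9.4 kcal/mol above the minimum at the product end of the path. The step as drawn has a reaction energy that comes to -2.4 kcal/mol in electronic energy between the minima at the two ends of the path at B3LYP-D3(BJ)/def2-SVP in the gas phase.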